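`C1CC[S:2]C1.CC[C@@H:1](C)[F:9]`

I start with what is drawn. C1 carries four different groups: the fluorine F9, a hydrogen, a methyl group and an ethyl group. So C1 is a stereocentre. S2 sits in a five-membered ring of four carbons and the sulfur, with a methylene carbon on each side. S2 is neutral on the left of the drawing. Here is the step: `C1CC[S:2]C1.CC[C@@H:1](C)[F:9]>>CC[C@H:1](C)[S+:2]1CCCC1.[F-:9]`. On the right, S2 bears a positive charge and three carbon neighbours, and F9 stands alone as an anion. The step drawn here, read from left to right, is a bimolecular alkylation of a sulfide by an alkyl halide to a sulfonium salt.

Two bonds change. S2-C1 forms. C1-F9 breaks.

What should happen along the way? The forecaster reasoned that fluoride would be a poor leaving group. It expected the step to be uphill. It expected the barrier to be set by that reluctance of the fluoride to leave. Since the step should be uphill, the transition state should resemble the products. The forecaster concluded that the transition state would be late. It expected C1-F9 to change earlier along the path, with S2-C1 closing only late. The forecaster reasoned that one transition state and no intermediate would lie on the way, so the path should run in one stage.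

Now I walk the path myself. I want to know where the saddle lies, how high it stands, and how the two bonds share the change. What follows is electronic energy at B3LYP-D3(BJ)/ma-def2-SVP (with p functions on hydrogen) in a conductor-like polarizable continuum model of acetonitrile wherever nothing else is named, with each barrier counted from the complex of the two partners; the geometries were optimised in that medium too. Bond orders are Wiberg bond orders in the IAO basis and charges are IAO charges.

I begin with the pair S2-C1 and C1-F9. At 2% of the stretch of the path in which the bonds change the electronic energy at B3LYP-D3(BJ)/ma-def2-SVP (with p functions on hydrogen) in a conductor-like polarizable continuum model of acetonitrile is 11.2 kcal/mol above the complex of the two partners, with S2-C1 at 2.96 Å (bond order 0.03), C1-F9 at 1.55 Å (0.73).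

Where does the transition state lie? The transition state comes at 53% of the stretch of the path in which the bonds change. On its position, the blind forecast that the transition state would be late does not hold: the two forming and breaking bonds have made 59% of their change in bond order at the transition state, on average: by that measure (under 40% early, over 60% late) it is central; where it lies on the way, in per cent of the stretch, is another measure.

How high does it stand? The calculation gives a barrier in electronic energy above the complex of the two partners at ωB97M-V/def2-TZVP//B3LYP-D3(BJ)/ma-def2-SVP (with p functions on hydrogen) in a conductor-like polarizable continuum model of acetonitrile that comes to 40.1 kcal/mol. The path's own profile carries a barrier in electronic energy above the complex of the two partners at B3LYP-D3(BJ)/ma-def2-SVP (with p functions on hydrogen) in a conductor-like polarizable continuum model of acetonitrile that comes to 31.2 kcal/mol. The blind forecast of 31.0 kcal/mol for the barrier in electronic energy above the complex of the two partners at B3LYP-D3(BJ)/ma-def2-SVP (with p functions on hydrogen) in a conductor-like polarizable continuum model of acetonitrile came out 0.2 kcal/mol too low, which counts as a hit.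

Do S2-C1 and C1-F9 change together or one after the other? The blind forecast that C1-F9 would change before S2-C1 along the path holds: along the path S2-C1 lags behind C1-F9. C1-F9 reaches half of its change at 35% of the stretch of the path in which the bonds change, while S2-C1 reaches half of its change at 59% of that stretch. As for the form of the path, the blind forecast that the path would run in one stage holds: along the path the bonds change in one stage.

I return to C1, with S2 on one side and F9 on the other. At 98% of the stretch of the path in which the bonds change the electronic energy at B3LYP-D3(BJ)/ma-def2-SVP (with p functions on hydrogen) in a conductor-like polarizable continuum model of acetonitrile is 21.0 kcal/mol above the complex of the two partners, with S2-C1 at 2.04 Å (bond order 0.82), C1-F9 at 2.67 Å (0.02).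

The point at 98% of that stretch is not the path's end: its energy stands 9.2 kcal/mol above the minimum at the product end of the path. Next comes a reaction energy in electronic energy between the minima at the two ends of the path at B3LYP-D3(BJ)/ma-def2-SVP (with p functions on hydrogen) in a conductor-like polarizable continuum model of acetonitrile that comes to 11.8 kcal/mol.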